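How close could someone come to the barrier and the transition state of this reaction with nothing but the drawn structures to go on?

Let us go slowly, and keep apart what was reasoned and what was computed. Start with what the forecaster could see, and what not. It saw the reactants and the product as drawn, and it saw the list of bonds that change. It saw the level and the medium too, but it saw no number of the calculation.

The step drawn here, read from left to right, is a 1,3-dipolar cycloaddition of a diazo compound to an alkyne.

Partner A is `C[CH:2]=[N+:5]=[N-:9]`, which bears C2, N5 and N9, and partner B is `CC[C:4]#[C:3]C(=O)OC`, which bears C3 and C4. Read the drawings with me. In partner A, C2 carries a methyl group and one hydrogen. C2 is double-bonded to the middle nitrogen N5, which is double-bonded to the terminal nitrogen N9. N5 carries the formal positive charge and N9 the formal negative one. In partner B, C3 and C4 are joined by a triple bond, C3 carries the ester group, and C4 carries the ethyl group. Two bonds form, C2-C3 and N9-C4, and they close a ring of five atoms: C2, C3, C4, N9 and N5. In that ring C2-N5 drops to a single bond, and C3-C4 is a double bond where partner B had a triple one.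

So much anyone can read off. The rest was reasoning. The forecaster reasoned that C2 would be the nucleophilic end of the dipole. It reasoned that the ester group would pull electron density from C3. It then mistook C3 for the electrophilic end of the alkyne, which is really the far carbon C4, and so concluded that the main orbital interaction should run between C2 and C3. The forecaster expected the link from the weakly nucleophilic N9 to C4 to lag. It expected long forming bonds at the transition state, with N9-C4 distinctly longer than C2-C3. The forecaster expected a strongly exothermic step. It reasoned that the transition state should therefore be early. The forecaster thought the methyl group on C2 would make the diazo carbon more nucleophilic. It expected the ester group to lower the barrier further. It also reasoned that the linear alkyne would have to bend, at a cost in energy. The forecaster judged that the pairing of a nucleophilic dipole with an activated alkyne would keep that cost in check.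

Now to what the calculation finds. The path runs in one stage. Before any energy, one convention: energies are given in enthalpy at ωB97M-V/def2-TZVP//B3LYP-D3(BJ)/def2-SVP in the gas phase, unless something else is named, and a barrier is counted from the separated molecules.

Between the frontier orbitals of the two partners, the gap from the HOMO of partner B to the LUMO of partner A at B3LYP-D3(BJ)/def2-SVP, 6.2 eV, is larger than the gap from the HOMO of partner A to the LUMO of partner B at B3LYP-D3(BJ)/def2-SVP, 4.7 eV. Next comes the energy of the transition state, taken apart partner by partner: the 12.7 kcal/mol of electronic energy to distort partner A, the 10.8 kcal/mol of electronic energy to distort partner B and the electronic interaction energy of -17.4 kcal/mol between them add up to the barrier of 6.1 kcal/mol in electronic energy above the separated molecules at B3LYP-D3(BJ)/def2-SVP in the gas phase. For the step as a whole, the calculation gives a 10.1 kcal/mol barrier in enthalpy above the separated molecules at ωB97M-V/def2-TZVP//B3LYP-D3(BJ)/def2-SVP in the gas phase. The blind forecast of 12.0 kcal/mol for the barrier in enthalpy above the separated molecules at ωB97M-V/def2-TZVP//B3LYP-D3(BJ)/def2-SVP in the gas phase was 1.9 kcal/mol too high, which counts as a hit.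

From reactants to product, the step has a reaction energy in enthalpy between the separate, relaxed molecules of the two sides at ωB97M-V/def2-TZVP//B3LYP-D3(BJ)/def2-SVP in the gas phase that comes to -60.7 kcal/mol.

Now look at the transition state itself, and take the finished ring as a yardstick. The ring has C2-C3 measuring 1.50 Å at the product end of the path and N9-C4 measuring 1.44 Å. Turning to the transition state, the optimised structure has C2-C3 measuring 2.27 Å at the transition state. The forecast of 2.25 Å for C2-C3 was 0.02 Å too short, which counts as a hit. The other forming bond appears as N9-C4 measuring 2.41 Å. The forecast of 2.55 Å for N9-C4 was 0.14 Å too long, which counts as a hit.

Charges are IAO charges and bond orders are Wiberg bond orders in the IAO basis, at B3LYP-D3(BJ)/def2-SVP. The forming bonds stand at a C2-C3 bond order of 0.26 at the transition state and an N9-C4 bond order of 0.21. The three other bonds on the list show a C2-N5 bond order of 1.34, a C3-C4 bond order of 2.46 and an N5-N9 bond order of 2.29. Set against the whole change, C2-C3 has made 26% of its change in bond order, and N9-C4 has made 19% of its change in bond order. On average the two forming bonds stand at 23% of their change in bond order. As to the place of the transition state on the path, the blind forecast that the transition state would be early holds: the transition state is early.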